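`[H]/N=[C:5](/C)[CH2:2]/[N:9]=[CH:6]\C`

The drawing puts a methyl group and an imine nitrogen with its hydrogen on C5, two hydrogens on C2, and a methyl group and one hydrogen on C6: `[H]/N=[C:5](/C)[CH2:2]/[N:9]=[CH:6]\C>>[H]/N=[C:5](C)\[N+:9](=[CH:6]\C)[CH2-:2]`. A carbon-nitrogen bond forms and a carbon-carbon bond breaks: this step and the other members of its class, steps that start from one molecule, taken from two public data sets and computed anew, share this pattern of bonds. For the class it counts which bonds change and which of them share an atom, nothing else in the molecule; no member has more than 10 non-hydrogen atoms. The reactant is a single open chain with no ring drawn in it. Its backbone runs from the imine carbon C5 through the methylene carbon C2 to N9, and N9 is the nitrogen of another imine, double-bonded to C6. C2 stands between the two imine units, joined to C5 on one side and to N9 on the other. C5 is the atom that changes partners: C2-C5 breaks, and C5-N9 forms in the same step. C5 takes its methyl group and its imine nitrogen with it, from the carbon C2 to the neighbouring nitrogen N9. At the saddle point C2, C5 and N9 form a three-membered ring, and C6 lies outside it. In the product N9 bears three carbons, C2, C5 and C6, and a formal positive charge, while C2 is a terminal methylene bound to N9 alone, with a formal negative charge. The two formal charges cancel, and the product is an isomer of the reactant.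

On geometries from B3LYP-D3(BJ)/def2-SVP throughout: electronic energies in the gas phase, with barriers from the minimum at the reactant end of the path. This step's barrier reads 60.6 kcal/mol at B3LYP/def2-SVP and 60.5 kcal/mol at B3LYP-D3(BJ)/def2-SVP, a move by -0.1 kcal/mol. The 297 steps of its class computed alike show -0.3 kcal/mol in the median for that change, eight of ten between -1.0 kcal/mol and +0.4 kcal/mol: this step lies inside that span. A small median move, -0.3 kcal/mol: the allowance is what to mind; the barrier at B3LYP-D3(BJ)/def2-SVP of a next step computed alike is estimated by its barrier at B3LYP/def2-SVP with the class's median added, give or take 0.7 kcal/mol: it held in eight of ten or more of these steps. With nothing added this step's barriers at B3LYP/def2-SVP and at B3LYP-D3(BJ)/def2-SVP lie 0.1 kcal/mol apart; the class's median added gives a sum of 60.3 kcal/mol, 0.2 kcal/mol away: within the allowance; on this step the median added makes the miss larger, not smaller. The 297 steps counted include this step.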